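Faced with `O=[C:2]1[C@@H:1]2[C@@H](Cc3ccccc3)C[C@@H:7]([CH:6]=[CH:4]2)[O:3]1>>O=[C:2]=[O:3].c1ccc(C[C@H]2C[CH:7]=[CH:6][CH:4]=[CH:1]2)cc1`, the forecaster reasoned that the bridged lactone would shed carbon dioxide and leave a ring of six carbons behind. As drawn, from left to right, this step is a retro-Diels-Alder loss of carbon dioxide from the bicyclic adduct of a 2-pyrone and an alkene.

In the reactant as drawn, C2 is the carbonyl carbon of the lactone, bonded to C1 and to O3, and O3 is also bonded to C7. C1 and C7 are the bridgeheads, and C4 and C6 share the double bond of the bridge between them. A benzyl group hangs on the saturated carbon next to C1. C1-C2 and C7-O3 break. C1-C4 and C6-C7 each rise to a double bond, C4-C6 drops to a single bond, and O3-C2 rises to a double bond in the carbon dioxide.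

The forecaster expected a good deal of energy to be set free, since carbon dioxide would leave as a very stable molecule and the diene would gain conjugation. That should keep the transition state from lying very late. The two breaking bonds would still have to stretch past their resting lengths, so the forecaster concluded that the transition state should be central. The forecaster reasoned that the two bonds should differ. The forecaster expected the lone pairs on O3 to help C7-O3 break, so C7-O3 should be longer at the transition state than C1-C2. To the forecaster, C1-C2 would be an ordinary carbon-carbon bond. The forecaster pictured the barrier as one that gentle heating could clear.

Now to the calculation. The setting, unless another is named: electronic energy, ωB97M-V/def2-TZVP//B3LYP-D3(BJ)/def2-SVP, the gas phase, with a barrier measured from the reactant at its lowest located minimum. The energy balance of the step comes out as a reaction energy of -1.4 kcal/mol in electronic energy between the separate, relaxed molecules of the two sides at ωB97M-V/def2-TZVP//B3LYP-D3(BJ)/def2-SVP in the gas phase. At this level, the step sets free less energy than the forecaster expected. Getting over the top of the path costs a 38.4 kcal/mol barrier in electronic energy above the reactant at its lowest located minimum at ωB97M-V/def2-TZVP//B3LYP-D3(BJ)/def2-SVP in the gas phase. The blind forecast of 31.0 kcal/mol for the barrier in electronic energy above the reactant at its lowest located minimum at ωB97M-V/def2-TZVP//B3LYP-D3(BJ)/def2-SVP in the gas phase came out 7.4 kcal/mol too low.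

Next comes the geometry. The path runs in one stage. The saddle point of that path carries a single imaginary frequency of 469i cm-1. C1-C2 makes up 54% of the stretching of the two breaking bonds in the imaginary mode, and C7-O3 makes up 46% of the stretching of the two breaking bonds in the imaginary mode.

Take C1-C2: the optimised structures give a C1-C2 distance of 1.53 Å at the reactant end of the path and a C1-C2 distance of 1.76 Å at the transition state. The forecast of 2.10 Å for C1-C2 came out 0.34 Å too long. Then C7-O3, with a C7-O3 distance of 1.45 Å at the reactant end of the path and a C7-O3 distance of 2.22 Å at the transition state. The forecast of 2.25 Å for C7-O3 came out 0.03 Å too long, which counts as a hit.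

By bond order is meant the Wiberg bond order in the IAO basis, by charge the IAO charge, at B3LYP-D3(BJ)/def2-SVP. How far have the bonds come along? The bond order of C1-C2 at the transition state, 0.62, is larger than that of C7-O3, 0.25. Around the ring, the optimised structure has a bond order of 1.25 for C1-C4 at the transition state, a bond order of 1.45 for C6-C7 and a bond order of 1.44 for C4-C6. In the departing carbon dioxide there is a bond order of 1.51 for O3-C2. C1-C2 has made 34% of its change in bond order, and C7-O3 has made 72% of its change in bond order. C7-O3 is further along than C1-C2 at the transition state. The two breaking bonds have made 53% of their change in bond order on average at the transition state. The calculation also has a synchronicity of 0.64 at the transition state. The blind forecast that the transition state would be central holds: the transition state is central.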